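`CCC[C:3]([CH:4]=[CH2:7])=[CH2:9].O=[N+]([O-])[CH:8]=[CH2:6]`

The bonds to be made run from C7 and C9, the two methylene ends of the diene `CCC[C:3]([CH:4]=[CH2:7])=[CH2:9]`, to C6 and C8, the two carbons of `O=[N+]([O-])[CH:8]=[CH2:6]`. Both new bonds are carbon-carbon bonds, and nothing is broken outright: C3-C9, C7-C4 and C6-C8 each drop to a single bond, and C4-C3 rises to a double bond. C9 is attached to C3, the carbon that bears the propyl chain, and C7 is attached to C4. C8 bears the nitro group and C6 is a methylene end.

Two pairings of these four carbons are possible. The meta pairing forms C7-C6 and C9-C8, as drawn in `CCC[C:3]([CH:4]=[CH2:7])=[CH2:9].O=[N+]([O-])[CH:8]=[CH2:6]>>CCC[C:3]1=[CH:4][CH2:7][CH2:6][C@@H:8]([N+](=O)[O-])[CH2:9]1`. The para pairing forms C7-C8 and C9-C6 and leads to `CCC[C:3]1=[CH:4][CH2:7][C@@H:8]([N+](=O)[O-])[CH2:6][CH2:9]1`. Both products hold a six-membered ring with C3 and C8 in it. The meta ring has C9 between those two atoms, and the para ring has two ring atoms between them on either side. Each pairing can go by an endo or an exo transition state, with the nitro group as the reference, and the four paths are named endo meta, endo para, exo para and exo meta. The endo and exo paths of one pairing end at the same drawn structure.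

The open questions are plain. How far has each new bond come at its transition state? How high is each barrier? Does the choice of pairing separate the paths, or the choice between endo and exo?

The bond orders are of Wiberg's kind, in the IAO basis and the charges are IAO charges, at B3LYP-D3(BJ)/def2-SVP. The reacting atoms form a ring of six atoms on each of the four paths. For the meta pairing, the optimised structures show C7-C6 at 2.13 Å and C9-C8 at 2.42 Å at the transition state of the endo meta path, and C7-C6 at 2.12 Å and C9-C8 at 2.44 Å at the transition state of the exo meta path. For the para pairing, the calculation has C7-C8 at 2.47 Å and C9-C6 at 2.14 Å at the transition state of the endo para path, and C7-C8 at 2.48 Å and C9-C6 at 2.09 Å at the transition state of the exo para path.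

What energy belongs to each of these structures? The setting, unless another is named: electronic energy, ωB97M-V/def2-TZVP//B3LYP-D3(BJ)/def2-SVP, the gas phase, with a barrier measured from the separated molecules. The calculation arrives at a barrier of 13.8 kcal/mol in electronic energy above the separated molecules at ωB97M-V/def2-TZVP//B3LYP-D3(BJ)/def2-SVP in the gas phase on the endo meta path. Next stands a barrier of 13.9 kcal/mol in electronic energy above the separated molecules at ωB97M-V/def2-TZVP//B3LYP-D3(BJ)/def2-SVP in the gas phase on the endo para path. Turning to the exo structures, one has a barrier of 14.7 kcal/mol in electronic energy above the separated molecules at ωB97M-V/def2-TZVP//B3LYP-D3(BJ)/def2-SVP in the gas phase on the exo para path. The other has a barrier of 15.1 kcal/mol in electronic energy above the separated molecules at ωB97M-V/def2-TZVP//B3LYP-D3(BJ)/def2-SVP in the gas phase on the exo meta path.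

Can the two endo paths be told apart? The barrier in electronic energy above the separated molecules at ωB97M-V/def2-TZVP//B3LYP-D3(BJ)/def2-SVP in the gas phase of the endo meta path and that of the endo para path lie 0.1 kcal/mol apart, which counts as about the same. The endo meta path and the endo para path lie too close to name a winner. Within the meta pairing, from the endo meta path to the exo meta path the barrier in electronic energy above the separated molecules at ωB97M-V/def2-TZVP//B3LYP-D3(BJ)/def2-SVP in the gas phase goes up by 1.3 kcal/mol, from 13.8 kcal/mol to 15.1 kcal/mol. Across the pairings, the barrier in electronic energy above the separated molecules at ωB97M-V/def2-TZVP//B3LYP-D3(BJ)/def2-SVP in the gas phase on the endo meta path, 13.8 kcal/mol, and that on the exo para path, 14.7 kcal/mol, are about the same. Between the two exo paths, the barrier in electronic energy above the separated molecules at ωB97M-V/def2-TZVP//B3LYP-D3(BJ)/def2-SVP in the gas phase on the exo para path, 14.7 kcal/mol, and that on the exo meta path, 15.1 kcal/mol, are about the same. The four paths span a range of 1.3 kcal/mol between the lowest and the highest value of the barrier in electronic energy above the separated molecules at ωB97M-V/def2-TZVP//B3LYP-D3(BJ)/def2-SVP in the gas phase in the series.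

Which new bond has come further on each path, and does it run to C6 or to C8? For the meta pairing, at the transition state of the endo meta path, C7-C6 is further along than C9-C8. In the para pairing, C9-C6 is further along than C7-C8 at the transition state of the endo para path, and at the transition state of the exo para path, C7-C8 is less advanced than C9-C6. As for the position of these structures along their paths, the transition state is early in all four paths.

What charges do the two carbons from `[CH2:6]=[CH:8][N+](=O)[O-]` carry at these structures? The calculation assigns C8 with a charge of -0.11 e at the transition state of the endo meta path, beside C6 with a charge of -0.26 e. The para counterpart has C8 with a charge of -0.13 e at the transition state of the endo para path, beside C6 with a charge of -0.25 e.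

What of the products themselves? In rising order of the reaction energy in electronic energy between the separate, relaxed molecules of the two sides at ωB97M-V/def2-TZVP//B3LYP-D3(BJ)/def2-SVP in the gas phase: the endo meta path, -52.5 kcal/mol, and the exo meta path, -52.5 kcal/mol, and the endo para path, -52.3 kcal/mol, and the exo para path, -52.3 kcal/mol, about the same.

The level used for the geometries supplies energies of its own for the endo structures. One of them is a barrier of 6.4 kcal/mol in electronic energy above the separated molecules at B3LYP-D3(BJ)/def2-SVP in the gas phase on the endo meta path. The other is a barrier of 6.1 kcal/mol in electronic energy above the separated molecules at B3LYP-D3(BJ)/def2-SVP in the gas phase on the endo para path.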